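In `COC(=O)[C:2]1=[C:10](C(C)=O)[N:9](C)[C:3](=[O:4])[C:1]1=[O:5]>>COC(=O)[C:2](/[C:10](C(C)=O)=[N:9]/C)=[C:1]=[O:5].[C-:3]#[O+:4]` three groups stand on or next to the reacting atoms: the methyl ester group on C2, the acetyl group on C10 and a methyl group on N9. As drawn, from left to right, this step is a loss of carbon monoxide from a pyrrole-2,3-dione to an imidoylketene. The reactant `COC(=O)[C:2]1=[C:10](C(C)=O)[N:9](C)[C:3](=[O:4])[C:1]1=[O:5]` is a five-membered ring of N9, C3, C1, C2 and C10. C3 is an amide carbonyl carbon, bonded to N9 and carrying O4. C1 is the adjacent ketone carbonyl carbon, carrying O5. The ring double bond lies between C2 and C10. Two bonds break, N9-C3 and C3-C1, and C3 is the atom common to both. C3 departs with O4 as `[C-:3]#[O+:4]`, where C3-O4 is drawn as a triple bond, with a formal negative charge on C3 and a formal positive charge on O4. The other atoms make up the open chain `C/[N:9]=[C:10](\C(C)=O)[C:2](=[C:1]=[O:5])C(=O)OC`. In that chain N9-C10 rises to a double bond, giving an imine unit. C2-C10 drops to a single bond. C1-C2 rises to a double bond, and C1 carries double bonds to both C2 and O5, which is the ketene unit. N9 has three bonded neighbours in the reactant and two in the open chain, and the same count applies to C1.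

Every barrier here is an electronic energy at B3LYP-D3(BJ)/def2-SVP; the geometries are those optimised in the gas phase, and a solvent model enters by single-point energies on them; the zero of every barrier is the reactant at its lowest located minimum. From the gas phase to a conductor-like polarizable continuum model of toluene this step's barrier goes from 43.5 kcal/mol to 46.1 kcal/mol: the change of medium shifts the barrier by +2.6 kcal/mol. In the class as counted, 245 steps, the barrier shifts by a median of +2.8 kcal/mol, in eight of ten steps by +2.1 kcal/mol to +3.2 kcal/mol; this step belongs to those counted and lies within that span. When a further step of the class is taken up, the barrier in the conductor-like model of toluene is estimated as the one in the gas phase plus 2.8 kcal/mol, plus or minus 0.7 kcal/mol, the span's greatest distance from the median; the margin is as wide as the shift scatters in the class and says nothing of a model's accuracy. For the step at hand, 43.5 kcal/mol plus 2.8 kcal/mol gives 46.3 kcal/mol, beside 46.1 kcal/mol computed in the conductor-like model of toluene, and that leaves 0.2 kcal/mol, inside the margin; with nothing added the gap would be 2.6 kcal/mol.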